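I start with what sits on each reacting atom. The azide `COC[N:7]=[N+:8]=[N-:6]` has a chain of three nitrogens. N7 is the inner nitrogen: it carries a methoxymethyl group, so a methylene carbon stands next to N7, then an ether oxygen, then a methyl end. N8 is the central nitrogen and bears the formal plus charge. N6 is the outer nitrogen, bears the formal minus charge and has no substituent. The alkene `CC/[CH:9]=[CH:5]/C` is unsymmetrical: C5 carries a methyl group, C9 carries an ethyl group, each of these two carbons has one hydrogen, and the two groups are drawn trans across C5-C9.

Put the two partners together and the drawing gives `CC[C@H:9]1[N:6]=[N:8][N:7](COC)[C@@H:5]1C`, which has a ring of five atoms. Going round it, one meets C5, C9, N6, N8 and N7. In the ring, C5 still carries its methyl group, C9 its ethyl group and N7 its methoxymethyl group. Both C5 and C9 are drawn as stereocentres there.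

As drawn, from left to right, this step is a 1,3-dipolar cycloaddition of an azide to an alkene.

Two bonds form: N7-C5, joining the nitrogen with the methoxymethyl group to the carbon with the methyl group, and N6-C9, joining the unsubstituted outer nitrogen to the carbon with the ethyl group. N7-N8 drops to a single bond, and C5-C9 drops to a single bond.

Now to the path. Here the level is B3LYP-D3(BJ)/def2-SVP in the gas phase, energies are told in electronic energy and a barrier is measured from the complex of the two partners, save where something else is named. By bond order is meant the Wiberg bond order in the IAO basis, by charge the IAO charge.

In the calculation, the atoms to look at are N7 and C5, and N6 and C9: 1% of the way along the stretch of the path in which the bonds change, the electronic energy at B3LYP-D3(BJ)/def2-SVP in the gas phase lies 10.3 kcal/mol above the complex of the two partners; N7-C5 measures 2.56 Å (bond order 0.05), N6-C9 measures 2.60 Å (0.05).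

Where does the transition state lie? The transition state lies at 42% of the stretch of the path in which the bonds change.

How high does it stand? The calculation gives an 18.6 kcal/mol barrier at B3LYP-D3(BJ)/def2-SVP in the gas phase, in electronic energy, above the complex of the two partners. Beside it stands a 23.7 kcal/mol barrier at ωB97M-V/def2-TZVP//B3LYP-D3(BJ)/def2-SVP in the gas phase, in electronic energy, above the complex of the two partners.

How far have the bond changes come there? Judged by how far the bond changes have come at the transition state, 33% on average (under 40% early, over 60% late), the transition state is early; the per cent of the stretch says where it lies on the way, which is another measure.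

The path runs in one stage.

Then N7-C5 and N6-C9 are the bonds to look at again: 52% of the way along the stretch of the path in which the bonds change, the electronic energy at B3LYP-D3(BJ)/def2-SVP in the gas phase lies 17.7 kcal/mol above the complex of the two partners; N7-C5 measures 2.11 Å (bond order 0.40), N6-C9 measures 2.04 Å (0.48).

The path goes on beyond the point at 52% of that stretch: the energy there is still 44.0 kcal/mol above the minimum at the product end of the path. The step as a whole has a reaction energy of -26.3 kcal/mol at B3LYP-D3(BJ)/def2-SVP in the gas phase, in electronic energy, between the minima at the two ends of the path.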